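Let us put the step on the board: `O([C@H]1CCOC1)c1c(C#N)cnc(N(C(=O)N2CCCc3c2nc(c(CO)c3)C=O)C[CH:8]=[CH2:6])[c:7]1>>C1c2cc(c(nc2N(C(=O)N2C[C@@H:8]([CH2:6])[c:7]3c2ncc(c3O[C@@H]2COCC2)C#N)CC1)C=O)CO`. We read the groups around the reacting atoms. C7 is the radical carbon of a pyridine ring. One ring neighbour of C7 carries the tetrahydrofuranyloxy group. The other carries a urea nitrogen, and that nitrogen also bears the allyl group, with C8 as the internal alkene carbon and C6 as the terminal methylene. The drawing shows a closure of a five-membered ring by an aryl radical at an allyl group.

Now we count the changes as drawn. C8-C7 forms. C6-C8 turns into a single bond, and in the product the exocyclic methylene C6 carries the unpaired electron. Nothing else in the drawing changes its connections, and the cyano group, the aldehyde and the alcohol all stand apart from the reacting atoms.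

That leaves us with some open questions. How close are C7 and C8 in the transition structure? How much has the alkene bond stretched there? And what does the step cost?

We take the alkene as drawn, and the calculation returns a C6-C8 length of 1.32 Å at the reactant end of the path. The saddle point shows a C8-C7 distance of 2.29 Å in the transition structure, alongside a C6-C8 distance of 1.35 Å at the transition state. Across the step, the new ring shows C8-C7 measuring 1.52 Å at the path's product end, together with C6-C8 of length 1.49 Å at the end of the path.

Now we turn to the energies: gas-phase electronic energy is meant, counted from the reactant-side minimum. Both geometries and energies rest on OrbMol v2, a neural network potential. How high is the climb? The step faces a barrier of 3.7 kcal/mol. And where does it finish? This step carries a reaction energy of -31.3 kcal/mol, between the path's two minima. The path started from a single initial conformer. The potential imitates ωB97M-V in def2-TZVPD.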